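`CO[C@@H:3]1[C:7](=O)[CH:5]=[C:1]1OC(F)(F)F>>CO/[CH:3]=[C:1](/OC(F)(F)F)[CH:5]=[C:7]=O`

`CO[C@@H:3]1[C:7](=O)[CH:5]=[C:1]1O[Si](C)(C)C>>CO/[CH:3]=[C:1](/O[Si](C)(C)C)[CH:5]=[C:7]=O`

One class holds both reactions shown: taken from left to right as drawn, either one is an electrocyclic ring opening of a cyclobutenone to a vinylketene.

One group differs between the two drawings, the group on C1: the trifluoromethoxy member carries a trifluoromethoxy group there, the trimethylsiloxy member a trimethylsiloxy group, each bound to C1 through its oxygen. Left-hand side of both: a four-membered ring of C3, C7, C5 and C1, with C7 as the carbonyl carbon, a methoxy group and a hydrogen on C3, a hydrogen on C5, and a double bond between C5 and C1. Right-hand side of both: an open chain, with no ring, running from the methoxy group through C3, C1 and C5 to C7, which ends in the carbon-oxygen double bond of the ketene. The bond changes are the same in both members. C7-C3 breaks, and that is the one bond gone. No new pair of atoms gets bonded. C5-C1 drops to a single bond. C7-C5 rises to a double bond. C1-C3 rises to a double bond. Note for later: on each side the changed group sits on C1, itself an atom whose bonds change. C3 and C5 are the neighbours of C1 on both sides.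

Lower means more negative or less positive, and a lower member is named only where the two differ by more than 1.0 kcal/mol; both reaction energies are defined alike: the difference between the reactant and the product, each at its lowest located minimum, with the left-hand side subtracted; the same structures, optimised at B3LYP-D3(BJ)/def2-SVP, are used for both kinds of energy, and the harmonic frequencies come from that level; the level B3LYP-D3(BJ)/def2-SVP and the gas phase are common to the four reaction energies; each free energy is that of ideal gases at 1 atm and 298.15 K.

For the reaction energy in electronic energy the calculation returns -5.3 kcal/mol for the trifluoromethoxy member and 3.7 kcal/mol for the trimethylsiloxy member; the two differ by 9.0 kcal/mol, with the trifluoromethoxy member the lower.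

In free energy, -8.2 kcal/mol is computed as the reaction energy of the trifluoromethoxy member, 0.6 kcal/mol as that of the trimethylsiloxy member; the two differ by 8.8 kcal/mol, with the trifluoromethoxy member the lower.

The trimethylsiloxy member's reaction energy less the trifluoromethoxy member's equals the energy of an exchange on paper, in which the trimethylsiloxy member's reaction runs forwards and the trifluoromethoxy member's backwards.

The trifluoromethoxy member's reaction energy shifts by -2.9 kcal/mol between electronic energy and free energy; the trimethylsiloxy member's shifts by -3.1 kcal/mol; the difference was +9.0 kcal/mol and becomes +8.8 kcal/mol: a change of 0.2 kcal/mol.

The count for this class covers 275 pairs built from 256 reactions: the median sizes are 2.0 kcal/mol for the shift of a reaction energy and 0.5 kcal/mol for the change of a difference; in eight pairs out of ten the change stays at 1.0 kcal/mol or less; for the 198 pairs that can be ranked in electronic energy, the ranking in free energy is the same in 188, reversed in none and too close to call in 10; the pairs counted for the class include this pair.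

For one more pair from the class, the difference in electronic energy serves as the estimate in free energy, to within 1.0 kcal/mol eight times out of ten; the ranking is kept in 188 of 198 ranked pairs; for a single reaction energy the median shift is 2.0 kcal/mol: at least twice a difference's 0.5 kcal/mol; the counts compare one setting with the other and give no verdict on the harmonic treatment.

This pair: a change of 0.2 kcal/mol in the difference, within the 1.0 kcal/mol that covers eight pairs in ten; in electronic energy as in free energy, the lower reaction energy belongs to the trifluoromethoxy member.

How often such an estimate holds was counted on some computed cases of the class; for further cases it may hold less often.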